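`[Rh+2:2]<-1<-2<-3<-4([O:4]C(C(C)(C)C)=[O:5])(<-[n:3]5c6c(c(=O)sc5-c5cccc[cH:1]5)c(nn6C(C)(C)C)C)<-[cH-]5[cH]4[cH]3[cH]2[cH]15`

Next to Rh2 we read N3 of the fused ring system, and that system carries the aryl ring with C1 and H1:
`[Rh+2:2]<-1<-2<-3<-4([O:4]C(C(C)(C)C)=[O:5])(<-[n:3]5c6c(c(=O)sc5-c5cccc[cH:1]5)c(nn6C(C)(C)C)C)<-[cH-]5[cH]4[cH]3[cH]2[cH]15>>[Rh+2:2]<-1<-2<-3<-4<-5(<-[cH-]6[cH]2[cH]5[cH]3[cH]64)([c:1]2c(-c3[n:3]1c1n(nc(C)c1c(s3)=O)C(C)(C)C)cccc2)<-[O:4]=C([OH:5])C(C)(C)C`
At the start Rh2 carries cyclopentadienyl and pivalate. O4 is the oxygen on the metal, and O5 is its partner on the same carbon. At the start C1 touches Rh2, though no bond is drawn. By the drawing, Rh2-C1 and H1-O5 form, and C1-H1 breaks. The step is a carbon-hydrogen cleavage at rhodium in which a bound carboxylate takes the hydrogen. The complex holds one positive charge, and no counterion was included. The source of energies and geometries is a neural network potential named OrbMol v2.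

The forecaster had the structures, the kind of step and a remark on the starting form, and no number. It reasoned that the existing contact between C1 and Rh2 left the cost of turning the aryl ring and bringing the bond to the metal partly paid, which pointed to a modest climb. It took the cationic, electron-poor metal and the small unsubstituted ring to invite C1 in, with pivalate as a fairly strong internal base and the weak, electron-poor heterocycle making rhodium more electrophilic and H1 slightly more acidic. At the transition state it pictured a concerted shift through a cyclic array, with the metal-carbon bond almost formed, the carbon-hydrogen bond well stretched and the proton about midway to O5. It then weighed the strong rhodium-aryl bond of the new metallacycle against ring strain and the weaker hold of the neutral acid through its carbonyl oxygen. The step, it concluded, ought to be about thermoneutral and slightly downhill.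

Now we put the calculation on the board. Where does the new metal-carbon contact sit at each point? Rh2-C1 moves from 2.44 Å in the first minimum to 2.20 Å in the transition structure and to 2.01 Å in the second minimum. The guess of 2.17 Å for Rh2-C1 in the transition structure proved 0.03 Å too short. And how does the hydrogen travel? In the first minimum C1-H1 is 1.09 Å, at the transition state 1.26 Å. The guess for C1-H1 at the saddle, 1.34 Å, ended up 0.08 Å too long. H1-O5 passes from 1.39 Å at the saddle point to 0.98 Å in the second minimum. What about the groups that stay on the metal? Rh2-N3 is 2.23 Å in the first minimum, 2.19 Å in the transition state and 2.18 Å in the second minimum, and Rh2-O4 is 2.04 Å in the first minimum, 2.07 Å at the transition state and 2.14 Å in the second minimum. And the angles around Rh2? At the saddle point the angle N3-Rh2-C1 is 77°, in the second minimum 79°, and at the transition state the angle O4-Rh2-C1 comes to 95°.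

What do we pay to get over the top? OrbMol v2 approximates ωB97M-V/def2-TZVPD; a small network taught at this level on like steps corrected its electronic energies. Zero-point energy is missing from the electronic energies, and a hydrogen moves in this step. The barrier starts from the form with a free carboxylate arm, not from the chelate. The scale is gas-phase electronic energy, from the starting minimum. We face a climb of 4.4 kcal/mol to the saddle point. The path started from a single starting conformer. The guess for the barrier, 11.0 kcal/mol, lay 6.6 kcal/mol too high. The step ends 20.6 kcal/mol below its start, which leaves 25.0 kcal/mol for the reverse step. For end minus start the guess came to -2.0 kcal/mol, 18.6 kcal/mol too high.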